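What sits on the reacting atoms? Read it off the step as drawn: `C[CH:5]=[N+:9]=[N-:3].COC(OC)/[CH:1]=[CH:2]/C>>COC(OC)[C@@H:1]1[N:3]=[N:9][C@H:5](C)[C@H:2]1C`. C5 carries a methyl group and a hydrogen, and it is joined to N9, which is joined to the terminal N3. C1 and C2 share the double bond of the other partner. C1 carries a carbon with two methoxy groups, and C2 carries a methyl group. Which bonds must form? C5-C2 forms and N3-C1 forms, while C2-C1 drops to a single bond and C5-N9 drops to a single bond. The product ring holds five atoms: C1, N3, N9, C5 and C2. As drawn, from left to right, this step is a 1,3-dipolar cycloaddition of a diazo compound to an alkene.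

How high should the barrier be? The forecaster judged the alkene unactivated and essentially neutral. It reasoned that the methyl group on C5 would get in the way at the forming C5-C2 bond and would raise the frontier orbital of the dipole. The forecaster expected a barrier noticeably above that of a terminal or electron-poor alkene. And the energy of the whole step? The forecaster reasoned that two pi bonds would be traded for two new single bonds. It thought the new ring would pay some cost for its three adjacent substituents. A clear release of energy was expected, though smaller than with strongly activated partners.

Now to the calculation. Energies are given in electronic energy at ωB97M-V/def2-TZVP//B3LYP-D3(BJ)/def2-SVP in the gas phase and a barrier is counted from the separated molecules, unless something else is named. You start from a 12.6 kcal/mol barrier above the separated molecules, in electronic energy at ωB97M-V/def2-TZVP//B3LYP-D3(BJ)/def2-SVP in the gas phase. The blind forecast of 19.0 kcal/mol for the barrier in electronic energy above the separated molecules at ωB97M-V/def2-TZVP//B3LYP-D3(BJ)/def2-SVP in the gas phase lies 6.4 kcal/mol over the calculated value.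

Is that the only number you could quote? Go through the kinds of energy in turn. Next comes a 14.3 kcal/mol barrier above the separated molecules, in electronic energy with zero-point energy at ωB97M-V/def2-TZVP//B3LYP-D3(BJ)/def2-SVP in the gas phase. Then you meet a 13.4 kcal/mol barrier above the separated molecules, in enthalpy at ωB97M-V/def2-TZVP//B3LYP-D3(BJ)/def2-SVP in the gas phase. What does free energy do to the picture? The saddle point now stands at a 27.7 kcal/mol barrier above the separated molecules, in free energy (harmonic, 1 atm) at ωB97M-V/def2-TZVP//B3LYP-D3(BJ)/def2-SVP in the gas phase. Treat the low modes differently and you read a 28.1 kcal/mol barrier above the separated molecules, in free energy (low modes after Grimme, 1 atm) at ωB97M-V/def2-TZVP//B3LYP-D3(BJ)/def2-SVP in the gas phase. The standard state of a free energy for dissolved molecules is the reference concentration at which each species is counted, and it takes the place of the reference pressure of a gas. Switch to that state and you find a 25.8 kcal/mol barrier above the separated molecules, in free energy (harmonic, 1 M) at ωB97M-V/def2-TZVP//B3LYP-D3(BJ)/def2-SVP in the gas phase. Its partner with the other low-mode treatment is a 26.2 kcal/mol barrier above the separated molecules, in free energy (low modes after Grimme, 1 M) at ωB97M-V/def2-TZVP//B3LYP-D3(BJ)/def2-SVP in the gas phase.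

Now keep the geometries and change the method. The barrier in electronic energy above the separated molecules in the gas phase, always with the saddle point and the minima on both sides as optimised at B3LYP-D3(BJ)/def2-SVP, comes to 8.8 kcal/mol at B3LYP-D3(BJ)/def2-SVP, 7.6 kcal/mol at B3LYP-D3(BJ)/6-31G(d), 11.9 kcal/mol at ωB97X-D/def2-SVP, 14.8 kcal/mol at ωB97X-D/def2-TZVP and 12.6 kcal/mol at ωB97M-V/def2-TZVP. Take each against the level of the geometry. From B3LYP-D3(BJ)/def2-SVP to B3LYP-D3(BJ)/6-31G(d)//B3LYP-D3(BJ)/def2-SVP the barrier, counted from the separated molecules, falls by 1.2 kcal/mol; both barriers are in electronic energy in the gas phase. From B3LYP-D3(BJ)/def2-SVP to ωB97X-D/def2-SVP//B3LYP-D3(BJ)/def2-SVP the barrier, counted from the separated molecules, rises by 3.1 kcal/mol; both barriers are in electronic energy in the gas phase. From B3LYP-D3(BJ)/def2-SVP to ωB97X-D/def2-TZVP//B3LYP-D3(BJ)/def2-SVP the barrier, counted from the separated molecules, rises by 6.0 kcal/mol; both barriers are in electronic energy in the gas phase.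

And a surrounding continuum? At B3LYP-D3(BJ)/def2-SVP, in electronic energy, a conductor-like polarizable continuum model of acetonitrile in place of the gas phase raises the barrier, counted from the separated molecules, by 1.4 kcal/mol. At B3LYP-D3(BJ)/def2-SVP, in electronic energy, the SMD (solvation model based on density) continuum model of acetonitrile in place of the gas phase raises the barrier, counted from the separated molecules, by 1.1 kcal/mol. At B3LYP-D3(BJ)/def2-SVP, in electronic energy, a conductor-like polarizable continuum model of toluene in place of the gas phase moves the barrier, counted from the separated molecules, by 0.8 kcal/mol: the two values count as about the same. At B3LYP-D3(BJ)/def2-SVP, in electronic energy, the SMD (solvation model based on density) continuum model of toluene in place of the gas phase moves the barrier, counted from the separated molecules, by 0.9 kcal/mol: the two values count as about the same.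

Where does the step lead? The path shows a -36.9 kcal/mol reaction energy between the minima at the two ends of the path, in electronic energy at ωB97M-V/def2-TZVP//B3LYP-D3(BJ)/def2-SVP in the gas phase. The same path has a -29.4 kcal/mol reaction energy between the minima at the two ends of the path, in electronic energy at B3LYP-D3(BJ)/def2-SVP in the gas phase. The two sides show a -42.8 kcal/mol reaction energy between the separate, relaxed molecules of the two sides, in electronic energy at ωB97M-V/def2-TZVP//B3LYP-D3(BJ)/def2-SVP in the gas phase. The blind forecast of -27.0 kcal/mol for the reaction energy in electronic energy between the separate, relaxed molecules of the two sides at ωB97M-V/def2-TZVP//B3LYP-D3(BJ)/def2-SVP in the gas phase lies 15.8 kcal/mol over the calculated value.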